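Question: for the addition of `[H]/[N:3]=[CH:9]\C` to `C/[CH:4]=[CH:6]\N`, giving `C[CH:9]1[NH:3][CH:6](N)[CH:4]1C`, how high is the barrier at each of the levels applied to it?

Answer. Two bonds have to be made: C9-C4 forms between the imine carbon and the methyl-bearing carbon of the alkene, and N3-C6 forms between the imine nitrogen and the carbon that carries the amino group. No bond is broken outright. The double bond C9-N3 drops to a single bond, and the double bond C6-C4 drops to a single bond as well. Written in full, the step is `[H]/[N:3]=[CH:9]\C.C/[CH:4]=[CH:6]\N>>C[CH:9]1[NH:3][CH:6](N)[CH:4]1C`. In the product, C9, N3, C6 and C4 are joined in a closed chain, with N3 keeping its hydrogen, C9 and C4 each keeping a methyl group and C6 keeping its amino group.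

At the saddle point the reacting atoms form a ring of four atoms. This saddle point and the minima on both sides of it were optimised at B3LYP-D3(BJ)/def2-SVP in the gas phase; every further level is a single point on those structures.

What remains open is a matter of size. How high is the climb from the two free molecules to this saddle point? What does each further level make of it? What does the dispersion term contribute?

The convention comes before any energy: barriers are counted from the separated molecules; unless something else is named they are given in electronic energy, in the gas phase, at B3LYP-D3(BJ)/def2-SVP.

On the barriers themselves, with the saddle point and the minima on both sides kept as optimised at B3LYP-D3(BJ)/def2-SVP, the barrier in electronic energy above the separated molecules in the gas phase comes to 49.1 kcal/mol at B3LYP-D3(BJ)/def2-SVP, 55.1 kcal/mol at B3LYP/def2-SVP, 51.7 kcal/mol at M06-2X/def2-TZVP and 50.7 kcal/mol at ωB97M-V/def2-TZVP.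

The two entries that share their name apart from the dispersion correction are linked by a term of their own: at B3LYP-D3(BJ)/def2-SVP, in electronic energy, the D3(BJ) dispersion term lowers the barrier, counted from the separated molecules, by 6.0 kcal/mol.

Next come the shifts against the level of the geometry, taken in the order in which the levels were named. For the one, in electronic energy in the gas phase, the change from B3LYP-D3(BJ)/def2-SVP to M06-2X/def2-TZVP//B3LYP-D3(BJ)/def2-SVP raises the barrier, counted from the separated molecules, by 2.5 kcal/mol.

For the other, in electronic energy in the gas phase, the change from B3LYP-D3(BJ)/def2-SVP to ωB97M-V/def2-TZVP//B3LYP-D3(BJ)/def2-SVP raises the barrier, counted from the separated molecules, by 1.6 kcal/mol.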